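`CC[C:5]#[N+:7][N-:1]C.C[Si](C)(C)[C:4]#[CH:3]`

Question: when the group on C4 of a terminal alkyne is varied in its ring closure with one and the same partner, how high is the barrier for each member, and what other quantity changes from member to member?

Answer: the partner in all four members is `CC[C:5]#[N+:7][N-:1]C`. It has an ethyl group on C5 and a methyl group on N1, while N7 sits between those two atoms. As drawn, N7 carries the positive formal charge and N1 the negative one. The other molecule is a terminal alkyne: C3 bears a hydrogen, and C4 bears the group that varies. With the trimethylsilyl group in place the reaction reads `CC[C:5]#[N+:7][N-:1]C.C[Si](C)(C)[C:4]#[CH:3]>>CC[c:5]1[n:7][n:1](C)[c:4]([Si](C)(C)C)[cH:3]1`. Two bonds form, C5-C3 and N1-C4, and a five-membered ring closes that holds C5, N7, N1, C4 and C3. In each product the varied group stands on C4, directly beside N1 and its methyl group, and the ethyl group stands on C5. C3 keeps its hydrogen. The variation therefore sits on a reacting atom itself, at the carbon that N1 attacks.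

The four alkynes are `[CH:3]#[C:4][Si](C)(C)C`, `[CH:3]#[C:4]c1ccccn1`, `[CH:3]#[C:4]B(OC)OC` and `[CH:3]#[C:4]c1ccc(F)cc1`. They fall into three groups by the atom bonded to C4. In the trimethylsilyl member that atom is silicon, which carries three methyl groups. In the dimethoxyboryl member it is boron, which carries two methoxy groups. In the 2-pyridyl and 4-fluorophenyl members it is a carbon of a six-membered ring. The two ring members differ in one place each: the 2-pyridyl ring has a nitrogen directly beside the carbon bonded to C4, and the 4-fluorophenyl ring has a fluorine on the ring atom opposite that carbon.

From these structures alone, a ranking can be attempted. The forecaster reasoned that the barrier would fall as the alkyne became a better acceptor for the dipole. The forecaster argued that the size of the group would also count, since N1 would have to approach C4. The forecaster expected that the dimethoxyboryl member would have the lowest barrier, since its boron would keep an empty orbital in conjugation with the triple bond. The 2-pyridyl member should come next, with an electron-poor ring conjugated to the alkyne. The 4-fluorophenyl member should sit a little above that, with a ring that would withdraw weakly. The forecaster expected that the trimethylsilyl member would have the highest barrier, since its large group would stand where N1 would have to bond.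

Energies are given in electronic energy at ωB97M-V/def2-TZVP//B3LYP-D3(BJ)/def2-SVP in the gas phase and a barrier is counted from the separated molecules, unless something else is named. On the ranking of the four members, the blind forecast that the barriers would rise in the order the dimethoxyboryl member, the 2-pyridyl member, the 4-fluorophenyl member and the trimethylsilyl member holds as far as the calculation tells them apart: in rising order of the barrier in electronic energy above the separated molecules at ωB97M-V/def2-TZVP//B3LYP-D3(BJ)/def2-SVP in the gas phase: the dimethoxyboryl member, 0.7 kcal/mol; the 2-pyridyl member, 5.0 kcal/mol, and the trimethylsilyl member, 5.6 kcal/mol, and the 4-fluorophenyl member, 5.9 kcal/mol, about the same. The calculation gives a range of 5.2 kcal/mol between the lowest and the highest value of the barrier in electronic energy above the separated molecules at ωB97M-V/def2-TZVP//B3LYP-D3(BJ)/def2-SVP in the gas phase in the series. A second measure of the spread is a range of 5.7 kcal/mol between the lowest and the highest value of the barrier in electronic energy above the separated molecules at B3LYP-D3(BJ)/def2-SVP in the gas phase in the series. Within that spread come a barrier of -3.5 kcal/mol in electronic energy above the separated molecules at B3LYP-D3(BJ)/def2-SVP in the gas phase for the dimethoxyboryl member and a barrier of 2.2 kcal/mol in electronic energy above the separated molecules at B3LYP-D3(BJ)/def2-SVP in the gas phase for the 4-fluorophenyl member.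

Does the reaction energy change from member to member along with the barrier? In rising order of the reaction energy in electronic energy between the separate, relaxed molecules of the two sides at ωB97M-V/def2-TZVP//B3LYP-D3(BJ)/def2-SVP in the gas phase: the 2-pyridyl member, -115.8 kcal/mol; the 4-fluorophenyl member, -112.5 kcal/mol; the dimethoxyboryl member, -109.6 kcal/mol; the trimethylsilyl member, -106.7 kcal/mol.

The transition states are the next thing to examine, and for them bond orders are Wiberg bond orders in the IAO basis and charges are IAO charges, at B3LYP-D3(BJ)/def2-SVP. The transition state is early in all four members. Take first the bond at the carbon that bears the varied group: N1-C4 stands at 8% of its change in bond order at the transition state of the dimethoxyboryl member, and N1-C4 stands at 10% of its change in bond order at the transition state of the 2-pyridyl member. For the remaining two members of the series, N1-C4 stands at 11% of its change in bond order at the transition state of the 4-fluorophenyl member, and N1-C4 stands at 12% of its change in bond order at the transition state of the trimethylsilyl member. The other new bond reads differently: C5-C3 stands at 19% of its change in bond order, and C5-C3 stands at 16% of its change in bond order at the transition state of the 4-fluorophenyl member.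

What charge does the carbon bearing the group carry at this point of the path? In rising order of the charge on C4 at the transition state: the trimethylsilyl member, -0.31 e; the dimethoxyboryl member, -0.14 e; the 4-fluorophenyl member, -0.04 e, and the 2-pyridyl member, -0.03 e, about the same. The other alkyne carbon, C3, shows -0.21 e on C3 at the transition state of the trimethylsilyl member and -0.24 e on C3 at the transition state of the 4-fluorophenyl member.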